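`Oc1ccc(C(=S)n2c3ccccc3n[c:1]2[Br:2])c([OH:6])c1.[Cu:5]<-1([N:3]2CCCC2=[O:4])<-[n]2ccccc2-c2[n]1cccc2`

You asked where the organic partner is bound: it is a bromobenzimidazole, with Br2 on C1, the carbon between the ring nitrogens, and a thioacyl group on the nitrogen beside C1 that ends in a dihydroxyphenyl ring, and the end form holds it on Cu5 through C1. Here is the step of this bromobenzimidazole thioamide with its bipyridine copper pyrrolidinonate: `Oc1ccc(C(=S)n2c3ccccc3n[c:1]2[Br:2])c([OH:6])c1.[Cu:5]<-1([N:3]2CCCC2=[O:4])<-[n]2ccccc2-c2[n]1cccc2>>[Cu:5]<-1([c:1]2n(C(c3ccc(cc3[OH:6])O)=S)c3c(cccc3)n2)([N:3]2C(=[O:4])CCC2)([Br:2])<-[n]2c(cccc2)-c2cccc[n]12`. In kind, the step is an oxidative addition of an aryl halide to a neutral copper complex. As drawn, Cu5-C1 and Cu5-Br2 form, and C1-Br2 breaks. The origin of the geometries and energies is OrbMol v2, a neural network potential. In the starting complex Cu5 carries bipyridine and a deprotonated pyrrolidinone. At the start the two drawn molecules make up a single complex. At the start the aryl halide lies beside the complex and is not bound to Cu5, so the barrier holds its whole approach. This is one step of the cycle, from a complex treated as formed. The complex was treated as a singlet at all three points.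

The forecaster had the drawing, the kind of step, the method and a note on the starting form, but no number. The forecaster judged the neutral copper centre electron-rich, with the deprotonated pyrrolidinone donating strongly through nitrogen and the bipyridine supporting it, and reasoned that this density would pass into the carbon-bromine antibonding orbital. It regarded C1 as an especially good acceptor, flanked by ring nitrogens and drained by the thioacyl group, and expected an easier step than for an ordinary aryl bromide. It also reasoned that copper resists giving up its filled shell, that contacts between the partners steady the start, and that the gas phase gives little help to charge separation, and it settled on a moderate barrier. It judged the end crowded, but expected the strong bonds from Cu5 to an electron-poor carbon and to bromide to offset what the step costs, and it committed to a slightly downhill reaction. It pictured the saddle point as a three-centre arrangement, with the copper-carbon bond almost formed and the carbon-bromine bond moderately stretched.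

OrbMol v2 approximates ωB97M-V/def2-TZVPD; a small network taught at this level on like steps corrected the electronic energies. Zero-point energy is left out of the electronic energies. Barriers are counted from the starting form, as gas-phase electronic energy. The calculation gave a 17.9 kcal/mol barrier. Just one starting conformer and arrangement of the partners was followed. The guess for the barrier, 20.0 kcal/mol, turned out 2.1 kcal/mol too high. The end lies 12.1 kcal/mol above the start, which leaves 5.8 kcal/mol for the reverse step. On end minus start the forecaster gave -3.0 kcal/mol, which is 15.1 kcal/mol too low. C1-Br2 is 1.87 Å at the start, 2.17 Å at the transition state and 2.91 Å at the end. For C1-Br2 at the saddle point the forecast stood at 2.20 Å, 0.03 Å too long. At the saddle point Cu5-C1 is 2.01 Å, at the end 1.87 Å. For Cu5-C1 at the saddle point the guess, 2.01 Å, equals what was computed. At the transition state Cu5-Br2 is 2.36 Å, at the end 2.30 Å. The angle C1-Cu5-Br2 passes from 59° at the transition state to 88° at the end. At the transition state Cu5-N3 is 1.95 Å, at the end 1.90 Å. The angle N3-Cu5-C1 goes from 92° at the saddle to 83° at the end. Follow also the hydroxyl hydrogen H6 and the pyrrolidinone carbonyl oxygen O4. At the start H6···O4 is 1.6 Å, at the saddle point 1.6 Å, at the end 1.7 Å.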